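`COC(=O)[c:1]1c(=O)o[cH:7][cH:5][cH:3]1.c1csc([CH:8]=[CH2:4])n1`

Which bonds change when this pyrone meets this alkene, and how high is the barrier of that step?

Two bonds have to be made, C1-C4 and C7-C8, while C1-C3, C5-C7 and C4-C8 each drop to a single bond, in this reaction: `COC(=O)[c:1]1c(=O)o[cH:7][cH:5][cH:3]1.c1csc([CH:8]=[CH2:4])n1>>COC(=O)[C@:1]12C(=O)O[C@H:7]([CH:5]=[CH:3]1)[C@@H:8](c1nccs1)[CH2:4]2`.

As drawn, from left to right, this step is a Diels-Alder reaction of a 2-pyrone with an alkene.

The pyrone is a six-membered ring of five carbons and one oxygen. Its carbons C1, C3, C5 and C7 form an unbroken chain, and the ring closes from C7 through the ring oxygen and the lactone carbonyl carbon back to C1. C1 carries the methyl ester group and has no hydrogen. C7 carries one hydrogen and is bonded to the ring oxygen. The alkene is a thiazole with a vinyl group on the ring carbon between sulfur and nitrogen. C8 is the vinyl carbon attached to that ring carbon and bears one hydrogen, and C4 is the methylene end with two hydrogens. C1-C4 joins the ester-bearing carbon to the methylene end, and C7-C8 joins the oxygen-bearing carbon to the thiazole-bearing carbon. Inside the pyrone ring, C3-C5 rises to a double bond. In the product a new six-membered carbon ring runs through C1, C3, C5, C7, C8 and C4, the lactone unit bridges C1 and C7, and C1 has four carbon neighbours.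

In this class two molecules meet at the saddle point; level, geometries and harmonic frequencies: B3LYP-D3(BJ)/def2-SVP, gas phase; both barriers count from the separated molecules. Vibrations keep half a quantum each even at absolute zero: the zero-point energy; its change on the way to the saddle point goes into the barrier. This step's barrier is 13.8 kcal/mol in electronic energy and 15.2 kcal/mol with zero-point energy: a correction of +1.4 kcal/mol. Among 180 steps of this class the correction runs from +1.3 kcal/mol to +1.7 kcal/mol in four cases of five, with +1.5 kcal/mol as its median; the step told here lies inside that range. For a further step of the class: its electronic barrier plus 1.5 kcal/mol, margin 0.2 kcal/mol: enough in at least four of five counted steps. On this step the rule predicts 15.3 kcal/mol, the calculation finds 15.2 kcal/mol, 0.1 kcal/mol away, inside the margin.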